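`[Au+:1]<-1(<-[C:4]2N(C=CN2c2c(cccc2C(C)C)C(C)C)c2c(cccc2C(C)C)C(C)C)<-[C:3](C)#[C:5]1c1c([NH2:2])nn(c1)Cc1ccc(cc1)OC`

Next to the gold atom Au1 sit the ring carbon C4 and the alkyne C3-C5, held side-on, with a methyl group on C3 and a pyrazole on C5; the pyrazole has an amino group at N2 on the neighbouring ring carbon and a para-methoxybenzyl group on a ring nitrogen: `[Au+:1]<-1(<-[C:4]2N(C=CN2c2c(cccc2C(C)C)C(C)C)c2c(cccc2C(C)C)C(C)C)<-[C:3](C)#[C:5]1c1c([NH2:2])nn(c1)Cc1ccc(cc1)OC>>[Au:1]([C:5]1c2c(nn(Cc3ccc(cc3)OC)c2)[NH2+:2][C:3]=1C)<-[C:4]1N(c2c(cccc2C(C)C)C(C)C)C=CN1c1c(cccc1C(C)C)C(C)C`. In the starting complex Au1 bears a bis(diisopropylphenyl) imidazolylidene carbene. What happens here is the attack of an ortho heteroatom on an aryl alkyne bound to gold. As drawn, C3-N2 forms while Au1-C3 breaks. Both energies and geometries were taken from the neural network potential OrbMol v2. The complex is a cation with one charge, taken without a counterion.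

The forecaster saw the drawing, the kind of step, the method and a note on the starting form, but no number. The forecaster pictured N2 reaching across to the far alkyne carbon C3, a closure that fused the new ring onto the aromatic pyrazole, pinched the outer ring angles and forced the alkyne to bend hard. It judged N2 a poor nucleophile, its lone pair delocalised into the electron-rich pyrazole, and it saw that attack had to pyramidalise that nitrogen. It reasoned that the product also carried an ammonium centre with no base at hand to take a proton, which in the gas phase confined to a single small site a charge that had been spread over metal, carbene and alkyne at the start. Against that it set the donating carbene, which supported a vinyl gold product with a strong sigma bond from Au1 to C5, and the methyl on C3, which hindered a little yet helped that carbon carry charge. Weighing the new sigma bonds against the strain and the localised charge, it looked for a roughly thermoneutral, mildly uphill step with a moderate barrier. It expected an uphill step to bring a fairly late saddle point, with the metal sliding toward C5 as C3-N2 formed.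

OrbMol v2 approximates ωB97M-V/def2-TZVPD; a small network taught at that level on like steps corrected the electronic energies. Zero-point energy is left out of the electronic energies. Barriers count from the first minimum, in gas-phase electronic energy. The path passes through a saddle point 20.0 kcal/mol above the start. The barrier rests on one starting conformer. The step ends 7.3 kcal/mol above its start. That leaves 12.7 kcal/mol for the reverse step. For the barrier the guess, 20.0 kcal/mol, equals what was computed. For the end minus the start the guess stood at 4.0 kcal/mol, 3.3 kcal/mol too low.

How far had the new bond come? At the top C3-N2 is 2.26 Å, at the finish 1.55 Å. On C3-N2 in the transition state the forecaster gave 1.95 Å, which is 0.31 Å too short. And the metal? Au1-C3 runs from 2.23 Å through 2.86 Å at the top to 3.10 Å. For Au1-C3 in the transition structure the forecast came to 2.70 Å, 0.16 Å too short. Au1-C5 passes from 2.22 Å through 2.07 Å at the top to 2.04 Å, and at the outset Au1-C4 is 2.04 Å, at the top 2.04 Å, at the finish 2.05 Å. At the outset C5-C3 is 1.23 Å, at the top 1.27 Å, at the finish 1.34 Å. The angle Au1-C5-C3 passes from 74° at the outset to 116° at the top and to 132° at the finish. The angle C4-Au1-C5 runs from 173° at the top to 174° at the finish. Just this step of the cycle was calculated.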